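We have two bonds to talk about in `C[N-:5]C.C[CH2:6][N+:1](C)(C)C>>C[N:5](C)[CH2:6]C.C[N:1](C)C`: N5-C6 forms and C6-N1 breaks. Let us read the board slowly. N5 carries the negative charge and two methyl groups. N1 carries the positive charge and three methyl groups, and its fourth substituent is an ethyl group attached through C6. In the products, N5 is bonded to C6 in `CCN(C)C`, and N1 keeps its three methyl groups in `CN(C)C`, with both products neutral.

The step drawn here, read from left to right, is a bimolecular nucleophilic substitution at an onium salt by an anion.

So how high is the saddle point between these two ends? And what do we mean when we say "the barrier"? One saddle point can carry several numbers, all of them correct, so we had better fix a convention on the board before we quote anything. Here is ours: the setting, unless another is named: electronic energy, ωB97M-V/def2-TZVP//B3LYP-D3(BJ)/ma-def2-SVP (with p functions on hydrogen), a conductor-like polarizable continuum model of acetonitrile, with a barrier measured from the separated molecules; the geometries were optimised in that medium too.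

For the step in front of us, the calculation gives a barrier of 9.9 kcal/mol in electronic energy above the separated molecules at ωB97M-V/def2-TZVP//B3LYP-D3(BJ)/ma-def2-SVP (with p functions on hydrogen) in a conductor-like polarizable continuum model of acetonitrile.

Now we keep the structures as they are and evaluate their energy in other ways. What becomes of the number? On the geometries optimised at B3LYP-D3(BJ)/ma-def2-SVP (with p functions on hydrogen), the saddle point's and those of the minima on both sides, the barrier in electronic energy above the separated molecules in a conductor-like polarizable continuum model of acetonitrile comes to 8.8 kcal/mol at B3LYP-D3(BJ)/ma-def2-SVP (with p functions on hydrogen), 6.6 kcal/mol at B3LYP-D3(BJ)/def2-TZVP, 10.4 kcal/mol at M06-2X/def2-TZVP, 8.2 kcal/mol at PBE0-D3(BJ)/def2-TZVP and 9.9 kcal/mol at ωB97M-V/def2-TZVP.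

Those are five numbers for one saddle point, and we leave them side by side on the board.

Where does the step lead? At the far end of the path, N5-C6 has formed and C6-N1 is lost. What energy separates the two ends? The step shows a reaction energy that comes to -45.5 kcal/mol in electronic energy between the minima at the two ends of the path at B3LYP-D3(BJ)/ma-def2-SVP (with p functions on hydrogen) in a conductor-like polarizable continuum model of acetonitrile. It also shows a reaction energy that comes to -46.3 kcal/mol in electronic energy between the minima at the two ends of the path at ωB97M-V/def2-TZVP//B3LYP-D3(BJ)/ma-def2-SVP (with p functions on hydrogen) in a conductor-like polarizable continuum model of acetonitrile.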